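I look at the drawing: `Fc1cccc([N:8]=[N+:4]=[N-:9])c1.FC(F)(F)C[C:5]#[CH:7]>>Fc1cccc(-[n:8]2[n:4][n:9][c:5](CC(F)(F)F)[cH:7]2)c1`

I start with the reacting atoms and their neighbours. N8 carries the benzene ring, and that ring has a fluorine meta to N8. N4 stands in the middle of the azide chain, and N9 is its terminal nitrogen. In the alkyne, C5 and C7 share a triple bond. C7 carries a hydrogen. C5 carries a methylene group, and that methylene bears the trifluoromethyl group.

Now I read the right-hand side. N8 is now bonded to C7, and N9 is now bonded to C5. Two bonds form: N8-C7 and N9-C5. The product holds a five-membered ring with three nitrogens and two carbons. The aryl ring stays on N8, and the side chain stays on C5.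

The step drawn here, read from left to right, is a 1,3-dipolar cycloaddition of an azide to an alkyne.

I have one saddle point and several ways of quoting its barrier. How high is it? Does the figure stay put when I change the level on the same structures? What happens when I leave the gas phase? Where does the step end?

I fix my convention now. The level is ωB97M-V/def2-TZVP//B3LYP-D3(BJ)/def2-SVP in the gas phase, the energies are given in electronic energy and a barrier is counted from the separated molecules, unless something else is named.

This saddle point carries a 19.4 kcal/mol barrier above the separated molecules, in electronic energy at ωB97M-V/def2-TZVP//B3LYP-D3(BJ)/def2-SVP in the gas phase.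

I keep the structures and change the level. One set of structures, the saddle point and the minima on both sides as optimised at B3LYP-D3(BJ)/def2-SVP, gives a barrier in electronic energy above the separated molecules in the gas phase of 13.7 kcal/mol at B3LYP-D3(BJ)/def2-SVP, 16.9 kcal/mol at B3LYP-D3(BJ)/def2-TZVP, 17.9 kcal/mol at M06-2X/6-31G(d), 16.3 kcal/mol at PBE0-D3(BJ)/def2-TZVP and 19.4 kcal/mol at ωB97M-V/def2-TZVP.

Next I take each level against the one that produced the geometries. In the calculation, going from B3LYP-D3(BJ)/def2-SVP to B3LYP-D3(BJ)/def2-TZVP//B3LYP-D3(BJ)/def2-SVP, in electronic energy in the gas phase, raises the barrier, counted from the separated molecules, by 3.2 kcal/mol. I go on to the next level: going from B3LYP-D3(BJ)/def2-SVP to M06-2X/6-31G(d)//B3LYP-D3(BJ)/def2-SVP, in electronic energy in the gas phase, raises the barrier, counted from the separated molecules, by 4.2 kcal/mol. I take one more: going from B3LYP-D3(BJ)/def2-SVP to PBE0-D3(BJ)/def2-TZVP//B3LYP-D3(BJ)/def2-SVP, in electronic energy in the gas phase, raises the barrier, counted from the separated molecules, by 2.6 kcal/mol.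

Now I leave the gas phase and go through three continuum settings. With the first of them, the barrier, counted from the separated molecules, rises by 1.8 kcal/mol on the way from the gas phase into a conductor-like polarizable continuum model of acetonitrile, at B3LYP-D3(BJ)/def2-SVP, in electronic energy. With the second, the barrier, counted from the separated molecules, moves by 0.7 kcal/mol on the way from the gas phase into the SMD (solvation model based on density) continuum model of acetonitrile, at B3LYP-D3(BJ)/def2-SVP, in electronic energy: the two values count as about the same. With the third, the barrier, counted from the separated molecules, moves by 0.2 kcal/mol on the way from the gas phase into the SMD (solvation model based on density) continuum model of toluene, at B3LYP-D3(BJ)/def2-SVP, in electronic energy: the two values count as about the same.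

That leaves the end of the path, at the product.

I note a reaction energy that comes to -67.7 kcal/mol between the minima at the two ends of the path, in electronic energy at B3LYP-D3(BJ)/def2-SVP in the gas phase.

I also note a reaction energy that comes to -69.4 kcal/mol between the minima at the two ends of the path, in electronic energy at ωB97M-V/def2-TZVP//B3LYP-D3(BJ)/def2-SVP in the gas phase.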